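The forecaster could see the drawn structures, the list of bonds that change, and the level and medium of the calculation to come. It could see no energy, no distance and no bond order. The reactant `CCO/C=N/C` carries an ethyl group on oxygen, and the labelled reaction is `C/N=C/[O:2][CH2:1][CH3:5]>>C/N=C/[O+:2]=[CH-:1].[CH4:5]`. C1 is the carbon bound to O2, C5 is the methyl carbon next to it, and H1 is one of the hydrogens on C1. In the step C1-H1 breaks, C5-C1 breaks and C5-H1 forms, so methane `[CH4:5]` leaves and the remaining fragment `[CH-:1]=[O+:2]/C=N/C` keeps a C1 that has only one hydrogen and O2 as neighbours. As drawn, C1-O2 rises to a double bond, with a formal positive charge on O2 and a formal negative charge on C1. The three reacting atoms C1, C5 and H1 close a ring of three atoms at the transition state.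

From these structures the forecaster reasoned that C1 gives up two substituents at once and is left as a divalent carbon. It thought that donation from the lone pair on O2 would be the only relief for that carbon. The forecaster argued that the nitrogen along the chain could help little, since the oxygen lone pair would already be shared with the neighbouring imidate carbon. The forecaster judged that two bonds would be paid for by a single new bond to hydrogen in methane. The product side was therefore expected to lie high, and the forecaster concluded that the saddle point should come late. It pictured the methyl group as almost detached there, and it pictured the hydrogen as largely handed over. The tight three-centre bridge of H1 between the two carbons was expected to add to the cost. On these arguments the barrier should be that of cleaving a carbon-carbon bond with no radical or pericyclic help. For the geometry the forecaster expected C1-H1 to be stretched well past its equilibrium length. The forecaster expected C5-C1 to be extended beyond a normal single bond, and it thought that this bond would not yet be severed.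

The geometry comes next. The starting minimum has a C1-H1 distance of 1.10 Å at the reactant end of the path and a C5-C1 distance of 1.52 Å. At the saddle point the calculation gives 1.31 Å for C5-H1 and 1.27 Å for C1-H1 and 2.26 Å for C5-C1 at the transition state. For the two bonds to the migrating hydrogen, C1-H1 at the transition state, 1.27 Å, is shorter than C5-H1, 1.31 Å. In methane the new bond ends as a C5-H1 distance of 1.10 Å at the product end of the path.

How far the bonds have changed is a question of bond orders, and by bond order is meant the Wiberg bond order in the IAO basis, by charge the IAO charge, at B3LYP-D3(BJ)/def2-SVP. The calculation finds C5-H1 with a bond order of 0.41 at the transition state, and the bond order of C1-H1 at the transition state, 0.53, and that of C5-C1, 0.52, are about the same. The bond to oxygen appears as C1-O2 with a bond order of 1.13 at the transition state. Averaged over the ring, the three forming and breaking bonds have made 46% of their change in bond order on average. As for the course of the change, along the path the bonds change in one stage. The charges tell where the electrons go. The calculation gives C1 with a charge of -0.03 e at the reactant end of the path and C1 with a charge of -0.17 e at the transition state. The methyl carbon appears as C5 with a charge of -0.39 e at the reactant end of the path and C5 with a charge of -0.47 e at the transition state.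

The energies remain, and what follows is electronic energy at ωB97M-V/def2-TZVP on geometries from B3LYP-D3(BJ)/def2-SVP in the gas phase wherever nothing else is named, with each barrier counted from the minimum at the reactant end of the path. The calculation gives a barrier of 93.6 kcal/mol in electronic energy above the minimum at the reactant end of the path at ωB97M-V/def2-TZVP//B3LYP-D3(BJ)/def2-SVP in the gas phase. For the whole step it gives a reaction energy of 78.5 kcal/mol in electronic energy between the minima at the two ends of the path at ωB97M-V/def2-TZVP//B3LYP-D3(BJ)/def2-SVP in the gas phase.

The guesses can now be taken one at a time. On the height of the climb, the blind forecast of 88.0 kcal/mol for the barrier in electronic energy above the minimum at the reactant end of the path at ωB97M-V/def2-TZVP//B3LYP-D3(BJ)/def2-SVP in the gas phase came out 5.6 kcal/mol too low. On the place of the saddle point along the path, the blind forecast that the transition state would be late does not hold: the saddle point is central. On the bond from C1 to the migrating hydrogen, the blind forecast of 1.45 Å for C1-H1 at the transition state came out 0.18 Å too long. On the bond between the two carbons, the forecast of 2.15 Å for C5-C1 came out 0.11 Å too short, which counts as a hit.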